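Student: In `CC(C)[C:9](C)(C)[c:2]1[n:5][o:7][c:3](=O)[o:8]1>>CC(C)[C:9](C)(C)[N:5]=[C:2]=[O:8].O=[C:3]=[O:7]`, C9-N5 has to form, and C9-C2, N5-O7 and C3-O8 have to break; what does that make of the molecules on each side, atom by atom?

Tutor: The reactant, `CC(C)[C:9](C)(C)[c:2]1[n:5][o:7][c:3](=O)[o:8]1`, holds a five-membered ring that runs from C2 through N5, O7, C3 and O8 and closes back on C2. C3 carries a carbonyl oxygen outside the ring. C2 carries C9, the ring's one substituent, and C9 bears two methyl groups and an isopropyl group. The product side has two separate molecules: the isocyanate `CC(C)[C:9](C)(C)[N:5]=[C:2]=[O:8]` and carbon dioxide, `O=[C:3]=[O:7]`. As drawn, from left to right, this step is a loss of carbon dioxide from a dioxazolone to an isocyanate (the Lossen type). C9 leaves C2 and passes to N5, which now links C9 to C2. The partners of C2 on the product side are N5 and O8. With the two ring bonds gone, the ring falls into two fragments. One fragment holds C2, N5 and O8; O8 ends up bound to C2 alone, and C2-O8 rises to a double bond. The other holds C3, O7 and the carbonyl oxygen; O7 ends up bound to C3 alone, and O7-C3 rises to a double bond.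

The two levels differ in how the energy is computed, not in the structures: the geometries are those of B3LYP-D3(BJ)/def2-SVP; a reaction energy is the difference between the separate, relaxed molecules of the two sides; all energies are electronic energies in the gas phase. At M06-2X/def2-TZVP this step's reaction energy is -39.9 kcal/mol; at ωB97M-V/def2-TZVP it is -38.4 kcal/mol: the reaction energy shifts by +1.5 kcal/mol. Over 256 counted steps of this class, the same change of level shifts the reaction energy by +1.6 kcal/mol in the median, by +1.4 kcal/mol to +1.9 kcal/mol in eight of ten; this step is among those counted and lies inside that span. For a further step in this class, its reaction energy at M06-2X/def2-TZVP plus 1.6 kcal/mol stands for the one at ωB97M-V/def2-TZVP; 0.3 kcal/mol is the margin, that span's farthest reach from its median; it is the shift's spread that the margin measures: how near either level comes to the true value is another matter. For this step the rule yields -39.9 kcal/mol plus 1.6 kcal/mol, that is -38.3 kcal/mol, against -38.4 kcal/mol at ωB97M-V/def2-TZVP; the two values lie 0.1 kcal/mol apart, inside the margin.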